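`O=[N+]([O-])c1cccc(/[CH:6]=[CH:2]/[CH2:5][N:3]=[N+:4]=[N-:7])c1`

A: Read the reactant from the aromatic ring. The ring bears a nitro group, meta to the side chain. C6 sits on the ring, carries one hydrogen and is doubly bonded to C2, with the double bond drawn trans. C5 is a methylene carbon next to C2, and it holds the azide group through N3.

B: So the line of atoms runs C6, C2, C5, N3, N4, N7. N7 is the terminal nitrogen of the azide and carries the formal negative charge, while N4 carries the formal positive one.

A: Yes, and N7 and C6 stand at the two ends of that line. Drawn in full, the step is `O=[N+]([O-])c1cccc(/[CH:6]=[CH:2]/[CH2:5][N:3]=[N+:4]=[N-:7])c1>>O=[N+]([O-])c1cccc([C@H:6]([N:7]=[N+:4]=[N-:3])[CH:2]=[CH2:5])c1`.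

B: Then N7-C6 forms and N3-C5 breaks. C5-C2 rises to a double bond, and C2-C6 drops to a single bond.

A: C6 now bears the ring, one hydrogen, C2 and the azide group, attached through N7, and it is a stereocentre as drawn. C5 is a terminal methylene carbon, and the formal negative charge stands on N3. The step drawn here, read from left to right, is a [3,3]-sigmatropic shift of an allylic azide (Winstein rearrangement).

B: Let us follow it along the path. Settle the conventions.

A: For the energies, barriers are counted from the minimum at the reactant end of the path; unless something else is named they are given in electronic energy, in the gas phase, at B3LYP-D3(BJ)/def2-SVP. For the bonds, bond orders are Wiberg bond orders in the IAO basis.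

B: Take the pairs N7 and C6, and N3 and C5, at the opening of the stretch.

A: In the calculation, 1% into the stretch of the path in which the bonds change, the electronic energy at B3LYP-D3(BJ)/def2-SVP in the gas phase stands at 9.1 kcal/mol above the minimum at the reactant end of the path; N7-C6 is 2.64 Å long (bond order 0.04), N3-C5 is 1.54 Å long (0.88).

B: Where does the transition state lie?

A: The transition state comes at 51% of the stretch of the path in which the bonds change.

B: How high is it?

A: The climb to it comes out as a barrier in electronic energy above the minimum at the reactant end of the path at B3LYP-D3(BJ)/def2-SVP in the gas phase that comes to 25.7 kcal/mol. Beside it stands a barrier in electronic energy above the minimum at the reactant end of the path at ωB97M-V/def2-TZVP//B3LYP-D3(BJ)/def2-SVP in the gas phase that comes to 28.3 kcal/mol.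

B: How far have the bond changes come at that transition state?

A: Judged by how far the bond changes have come at the transition state, 54% on average (under 40% early, over 60% late), the transition state is central; the per cent of the stretch says where it lies on the way, which is another measure.

B: Do N7-C6 and N3-C5 change together or one after the other?

A: Along the path N3-C5 changes before N7-C6. N3-C5 reaches half of its change at 35% of the stretch of the path in which the bonds change, and N7-C6 reaches half of its change at 62% of that stretch. At the transition state, N3-C5 is further along than N7-C6. The path runs in one stage.

B: Back to N7 and C6, and to N3 and C5, at the close of the stretch.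

A: The calculation finds that 99% into the stretch of the path in which the bonds change, the electronic energy at B3LYP-D3(BJ)/def2-SVP in the gas phase stands at 12.2 kcal/mol above the minimum at the reactant end of the path; N7-C6 is 1.54 Å long (bond order 0.86), N3-C5 is 2.82 Å long (0.03). At 99% of that stretch the path is not yet at its end: the energy there lies 7.8 kcal/mol above the minimum at the product end of the path. The step carries a reaction energy in electronic energy between the minima at the two ends of the path at B3LYP-D3(BJ)/def2-SVP in the gas phase that comes to 4.4 kcal/mol.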